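What can be said before any number? The diene `CCC[C:1]([CH:9]=[CH2:7])=[CH2:2]` has its propyl group on the inner carbon C1. C1 is bonded to the terminus C2 and to C9, and C9 is bonded to the other terminus, C7. Neither terminus bears a group of its own. The aldehyde `FC(F)[CH:3]=[O:5]` bears a difluoromethyl group on C3, the carbon of the double bond to O5.

Which bonds have to form? These two molecules can join in two ways. The para way is drawn as `CCC[C:1]([CH:9]=[CH2:7])=[CH2:2].FC(F)[CH:3]=[O:5]>>CCC[C:1]1=[CH:9][CH2:7][C@H:3](C(F)F)[O:5][CH2:2]1`: C7-C3 forms and C2-O5 forms. The meta way is drawn as `CCC[C:1]([CH:9]=[CH2:7])=[CH2:2].FC(F)[CH:3]=[O:5]>>CCC[C:1]1=[CH:9][CH2:7][O:5][C@@H:3](C(F)F)[CH2:2]1`: C2-C3 forms and C7-O5 forms. Both ways, C1-C2, C7-C9 and C3-O5 drop to single bonds and C1-C9 rises to a double bond. A ring of six atoms closes, as in `CCCC1=CC[C@H](C(F)F)OC1`. Each way goes by two names, endo and exo, and that makes four paths: endo para, endo meta, exo para and exo meta.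

What would one guess from the drawings alone? The forecaster reasoned that the propyl group would release electrons into the diene and concentrate its highest occupied orbital on C2. It expected the accepting orbital of the aldehyde to be concentrated on C3. The forecaster argued that C2 should therefore pair with C3. The forecaster expected that both meta paths would lie below both para paths. The forecaster thought that the difluoromethyl group would offer no pi system in the endo orientation. It expected that each exo path would lie a little below its endo counterpart. The rising order should then run exo meta, endo meta, exo para, endo para.

The setting, unless another is named: electronic energy, ωB97M-V/def2-TZVP//B3LYP-D3(BJ)/def2-SVP, the gas phase, with a barrier measured from the separated molecules. As for the four barriers, the blind forecast that the barriers would rise in the order the exo meta path, the endo meta path, the exo para path and the endo para path holds as far as the calculation tells them apart: in rising order of the barrier in electronic energy above the separated molecules at ωB97M-V/def2-TZVP//B3LYP-D3(BJ)/def2-SVP in the gas phase: the endo meta path, 17.0 kcal/mol, and the exo meta path, 17.0 kcal/mol, about the same; the endo para path, 18.5 kcal/mol, and the exo para path, 19.2 kcal/mol, about the same.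

How wide is the gap between the two meta paths? The barrier in electronic energy above the separated molecules at ωB97M-V/def2-TZVP//B3LYP-D3(BJ)/def2-SVP in the gas phase of the exo meta path and that of the endo meta path lie 0.0 kcal/mol apart, which counts as about the same. The exo meta path and the endo meta path lie too close to name a winner. And between the two ways of joining? The barrier in electronic energy above the separated molecules at ωB97M-V/def2-TZVP//B3LYP-D3(BJ)/def2-SVP in the gas phase of the exo meta path lies 2.2 kcal/mol below that of the exo para path. Next, the barrier in electronic energy above the separated molecules at ωB97M-V/def2-TZVP//B3LYP-D3(BJ)/def2-SVP in the gas phase of the endo para path lies 1.5 kcal/mol above that of the exo meta path. The whole series spans a range of 2.2 kcal/mol between the lowest and the highest value of the barrier in electronic energy above the separated molecules at ωB97M-V/def2-TZVP//B3LYP-D3(BJ)/def2-SVP in the gas phase in the series.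

What do the transition states themselves look like? By bond order is meant the Wiberg bond order in the IAO basis, by charge the IAO charge, at B3LYP-D3(BJ)/def2-SVP. The transition state is early in all four paths. How far has each new bond come? Take the para side. C7-C3 has made 47% of its change in bond order at the transition state of the endo para path, and C2-O5 has made 32% of its change in bond order. At the transition state of the endo para path, C2-O5 is less advanced than C7-C3. The exo para path has the same two new bonds: C7-C3 has made 47% of its change in bond order at the transition state of the exo para path, and C2-O5 has made 32% of its change in bond order.

Now the meta side, with its new bonds C2-C3 and C7-O5. C2-C3 has made 48% of its change in bond order at the transition state of the endo meta path, and C7-O5 has made 30% of its change in bond order. C2-C3 is further along than C7-O5 at the transition state of the endo meta path. C2-C3 has made 47% of its change in bond order at the transition state of the exo meta path, and C7-O5 has made 30% of its change in bond order. At the transition state of the exo meta path, C7-O5 is less advanced than C2-C3.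

Where does charge sit on the two termini of the diene? The endo meta transition state has C2 with a charge of -0.29 e at the transition state of the endo meta path and C7 with a charge of -0.14 e. The endo para transition state has C7 with a charge of -0.28 e at the transition state of the endo para path and C2 with a charge of -0.14 e. And on the two atoms of the aldehyde? The exo meta transition state has C3 with a charge of 0.12 e at the transition state of the exo meta path and O5 with a charge of -0.45 e. The exo para transition state has C3 with a charge of 0.12 e at the transition state of the exo para path and O5 with a charge of -0.45 e.

That leaves the products. In rising order of the reaction energy in electronic energy between the separate, relaxed molecules of the two sides at ωB97M-V/def2-TZVP//B3LYP-D3(BJ)/def2-SVP in the gas phase: the endo para path, -35.3 kcal/mol, and the exo para path, -35.3 kcal/mol, about the same; the endo meta path, -34.0 kcal/mol, and the exo meta path, -34.0 kcal/mol, about the same. Does the reaction energy go along with the barrier here?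

Among the four paths, in every pair that differs in both, the lower barrier in electronic energy above the separated molecules at ωB97M-V/def2-TZVP//B3LYP-D3(BJ)/def2-SVP in the gas phase goes with the higher reaction energy between the separate, relaxed molecules of the two sides.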